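Start with what you can read off the groups on the reacting atoms in `C[N-:3][N+:2]#[C:1]c1ccccc1.c1csc([C:7]#[CH:9])c1>>C[n:3]1[n:2][c:1](-c2ccccc2)[c:7](-c2cccs2)[cH:9]1`. In the nitrile imine `C[N-:3][N+:2]#[C:1]c1ccccc1` you find a chain of three atoms: C1 bears a phenyl group, N2 in the middle bears no substituent, and N3 at the far end bears a methyl group. The drawing places a triple bond between C1 and N2, a formal plus charge on N2 and a formal minus charge on N3. And the alkyne `[CH:9]#[C:7]c1cccs1`? There C7 and C9 share a triple bond; C7 bears a thiophene ring, attached through the ring carbon next to sulfur, and C9 is the terminal carbon, with one hydrogen. As drawn, from left to right, this step is a 1,3-dipolar cycloaddition of a nitrile imine to an alkyne.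

Which end of the alkyne meets which end of the chain? Look at the labels in the product `C[n:3]1[cH:9][c:7](-c2cccs2)[c:1](-c2ccccc2)[n:2]1`. C1-C7 forms, joining the phenyl-bearing carbon to the thiophene-bearing carbon, and N3-C9 forms, joining the methyl-bearing nitrogen to the carbon with the hydrogen. What do you have that is new? The product is a pyrazole: a new five-membered ring of two adjacent nitrogens and three carbons. The formal charges are absent from it. The triple bonds C1-N2 and C7-C9 are gone as well, and both are now bonds of that ring.

Barriers from the complex of the two partners, in electronic energy, in the gas phase, on geometries optimised at B3LYP-D3(BJ)/def2-SVP.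

Between B3LYP-D3(BJ)/def2-SVP and ωB97M-V/def2-TZVP this step's barrier moves by +1.5 kcal/mol: from 10.8 kcal/mol to 12.3 kcal/mol.

Computed alike, 121 steps of its class show a median move of +1.7 kcal/mol; the middle eight tenths reach from +0.7 kcal/mol to +2.5 kcal/mol: this step lies inside that span.

For a next step computed alike, put the ωB97M-V/def2-TZVP barrier at the B3LYP-D3(BJ)/def2-SVP barrier plus the class's median, allowance 1.0 kcal/mol: eight of ten or more of the steps counted came within the allowance.

Left as they are, this step's two barriers are 1.5 kcal/mol apart; the sum comes to 12.5 kcal/mol with the median, 0.2 kcal/mol away: within the allowance.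

This step is one of the 121 steps counted.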